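I start at the reactant end, where every bond still stands as drawn. The step on the page is `C[N@H+:5](c1ccc(Cl)cc1)[BH3-:4].[CH2:6]=[O:8]>>C[N:5](c1ccc(Cl)cc1)[BH2:4].[CH3:6][OH:8]`.

The step drawn here, read from left to right, is a transfer of two hydrogens from an amine borane to a carbonyl group.

The amine borane has N5 carrying a methyl group, a benzene ring with a chlorine atom, H5 and the boron B4. B4 carries H4 and two other hydrogens. N5 bears a formal plus charge and B4 a formal minus charge. The carbonyl molecule has C6 double-bonded to O8, with two other hydrogens on C6.

I go through the right-hand side atom by atom. The former H5 now sits on O8, so H5-O8 forms and H5-N5 breaks. The former H4 now sits on C6, so H4-C6 forms and B4-H4 breaks. C6-O8 drops to a single bond. The formal charges on N5 and B4 are gone. That fixes the bookkeeping: two bonds form and two break.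

Two matters stay open for me: where the transition state stands on the path, and how the bonds at H5 move relative to each other. I need to settle the terms now. Energies first: energies are given in electronic energy at B3LYP-D3(BJ)/def2-SVP in the gas phase and a barrier is counted from the complex of the two partners, unless something else is named. For the bonds, the bond orders are of Wiberg's kind, in the IAO basis and the charges are IAO charges.

Where does the transition state lie? The transition state comes at 41% of the stretch of the path in which the bonds change. I turn to H5 and H4 at that spot. The point at 41% of the stretch of the path in which the bonds change has an electronic energy at B3LYP-D3(BJ)/def2-SVP in the gas phase of 8.0 kcal/mol above the complex of the two partners, with 1.41 Å for H5-O8 (bond order 0.26), 1.40 Å for H4-C6 (0.42), 1.12 Å for H5-N5 (0.62), 1.37 Å for B4-H4 (0.53).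

How high is the climb? The calculation gives an 8.0 kcal/mol barrier at B3LYP-D3(BJ)/def2-SVP in the gas phase, in electronic energy, above the complex of the two partners. Beside it stands a 12.7 kcal/mol barrier at ωB97M-V/def2-TZVP//B3LYP-D3(BJ)/def2-SVP in the gas phase, in electronic energy, above the complex of the two partners.

How far have the four changing bonds come at the transition state? The four forming and breaking bonds have made 35% of their change in bond order at the transition state, on average: by that measure (under 40% early, over 60% late) it is early; where it lies on the way, in per cent of the stretch, is another measure.

Do the two bonds at H5 change together or one after the other? Along the path H5-O8 and H5-N5 change together. H5-O8 is half changed at 49% of the stretch of the path in which the bonds change, and H5-N5 is half changed at 49% of that stretch.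

What about the two bonds at H4? B4-H4 is half changed at 43% of that stretch, and H4-C6 is half changed at 44% of that stretch. The path has a single stage.

Next I look at the former H5 on O8 and the former H4 on C6. The point at 98% of the stretch of the path in which the bonds change has an electronic energy at B3LYP-D3(BJ)/def2-SVP in the gas phase of 15.9 kcal/mol below the complex of the two partners, with 0.97 Å for H5-O8 (bond order 0.81), 1.11 Å for H4-C6 (0.91), 1.88 Å for H5-N5 (0.06), 2.06 Å for B4-H4 (0.05). The point at 98% of that stretch is not the path's end: its energy stands 6.4 kcal/mol above the minimum at the product end of the path. For the step, the calculation has a reaction energy of -22.3 kcal/mol at B3LYP-D3(BJ)/def2-SVP in the gas phase, in electronic energy, between the minima at the two ends of the path.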